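Two bonds have to be made in `COC[N:8]=[N+:3]=[N-:4].c1coc(C[C:6]#[CH:1])n1>>COC[n:8]1[n:3][n:4][cH:1][c:6]1Cc1ncco1`: N8-C6 forms at one end of the azide and N4-C1 forms at the other. No link between atoms is cut outright. One molecule is a small azide, a straight chain of three nitrogens, N8, N3 and N4, with a formal plus charge on N3 and a formal minus charge on N4. N4 is the bare end of the chain, bonded only to N3. N8 carries a methylene carbon, and that carbon carries a methoxy group. The other molecule is a terminal alkyne, with its triple bond between C6 and C1. C1 carries a hydrogen and C6 carries a methylene carbon. That methylene is attached to a five-membered oxazole ring, at the ring carbon that lies between the ring oxygen and the ring nitrogen. The two remaining ring carbons each have a hydrogen. What is new in the product is a five-membered triazole ring made of N8, N3, N4, C1 and C6, in which N8 and C6, the two atoms with substituents, stand side by side.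

This reaction's class has a card (a summary in numbers, counted over reactions of one class), which rests on 52 reactions of our own computing; each is, as drawn, a 1,3-dipolar cycloaddition of an azide to an alkyne; without exception they pair an azide with a terminal alkyne; the card takes, of each reaction, the path that bonds the substituted carbon of the alkyne to the substituted nitrogen of the azide. From member to member of the card the group on the azide's nitrogen and the group on the methylene carbon beside a terminal triple bond change; as drawn they differ in nothing else. The setting: electronic energy, ωB97M-V/def2-TZVP//B3LYP-D3(BJ)/def2-SVP, the gas phase; a barrier is measured from the separated molecules. The card's barriers: median 18.0 kcal/mol; eight in ten from 16.4 kcal/mol to 19.3 kcal/mol. Estimating each member by the median of all the others gives a mean absolute error of 1.1 kcal/mol, and 88% of the members come out within two kcal/mol. Without this reaction in the count the card's median, its estimate, is 18.0 kcal/mol. Computed for this reaction itself, the barrier is 17.1 kcal/mol. Held against the range that eight in ten of the card's barriers fill, this barrier lies inside it. At 0.9 kcal/mol too high, the estimate's miss is about as large as the card's mean error of 1.1 kcal/mol. At the saddle point, N8-C6 spans 2.20 Å to 2.25 Å over the card's middle eight tenths, is estimated at 2.23 Å and calculated at 2.22 Å; N4-C1 spans 2.10 Å to 2.16 Å over the card's middle eight tenths, is estimated at 2.12 Å and calculated at 2.12 Å. Of the two forming bonds, estimate and calculation have the same one as the longer: N8-C6.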